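How high is the barrier when the saturated ring of this molecule folds out of its resting shape? The drawing gives `[C:8](=[N:6]\N=C(\c1nnccc1)CCC)(/[N:4]1[CH2:3][CH2:2][CH2:7][CH2:5][CH2:1]1)S`. The ring is closed by N4, C1, C5, C7, C2 and C3, and N4 is bonded to C8, which also carries a thiol group and a double bond to N6. Beyond N6 lies a carbon bearing a propyl chain and a pyridazine ring, all of it outside the ring in question. The step is a piperidine ring leaving its chair. The moving atoms run from C3 through C2, C7, C5 and C1 to N4, and each ring carbon carries only hydrogens. OrbMol v2 (a neural network potential) gave structures and energies. The drawing leaves questions open. What shapes stand at the start and end of the step? A chair stands at the start and a boat-like form at the end. How deep is the ring's pucker along the way? At the saddle point the ring's puckering amplitude comes to 0.62 Å; it is 0.55 Å in the chair and 0.75 Å in the boat-like form. How far does the group on N4 tilt about C8-N4? At the saddle point the tilt about C8-N4, counted from flat, comes to about 5°. The potential approximates ωB97M-V in def2-TZVPD. What, then, does the step cost in energy? The scale is gas-phase electronic energy, from the first minimum. The forward step carries a barrier of 6.2 kcal/mol. The path was traced from one starting conformer. The step ends 3.7 kcal/mol above its start, leaving 2.5 kcal/mol for the reverse step. The step ends short of the other chair, which was not calculated.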